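Student: Here is my step, `c1(Cl)ccc(cc1)-c1nc([CH:11]=[O:3])c(s1)-c1nc(C)no1.C1C[N:9]([C@@H](C1)[C:7]([OH:2])=O)/[CH:8]=[CH:4]\C>>Clc1ccc(cc1)-c1nc([C@H:11]([C@H:4](/[CH:8]=[N+:9]2/[C@@H](CCC2)[C:7](=O)[O-:2])C)[OH:3])c(-c2nc(no2)C)s1`: which bonds change, and how large is the barrier?

Tutor: Two bonds form and one breaks. C11-C4 forms, O3-H2 forms, and H2-O2 breaks. What happens here is an addition of a proline enamine to an aldehyde.

Now look at what sits around those atoms. C11 is the aldehyde carbon of the substrate. It is double-bonded to O3 and attached to a five-membered ring holding sulfur and nitrogen, and that ring also bears a chlorophenyl group and a second five-membered ring. C4 is the enamine carbon that carries the methyl group, and its double bond joins it to C8. C8 is bonded to N9, the nitrogen of the five-membered proline ring. C7, the carboxyl carbon, sits on the ring carbon next to N9, and O2 is the carboxyl oxygen holding H2.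

Compare the two sides as drawn. In the product, C8-C4 falls to a single bond, N9-C8 rises to a double bond and C11-O3 falls to a single bond. N9 carries a formal positive charge there, and O2 a formal negative one.

That leaves some open questions. How close are C11 and C4 in the transition structure? Which oxygen is H2 nearer to in that structure? How much bond is there in each of the changing links?

The saddle point has C11-C4 measuring 1.88 Å in the transition state. For the hydrogen, H2-O2 at the saddle, 1.06 Å, is shorter than O3-H2, 1.43 Å. As yardsticks, the calculation finds C11-C4 at 1.57 Å at the end of the path and O3-H2 measuring 0.99 Å at the end of the path. For the bond that breaks, the yardstick is H2-O2 measuring 0.98 Å at the path's reactant end.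

Now for the bond orders. Wiberg bond orders are those of GFN2-xTB. For the two new bonds, the saddle point has a C11-C4 bond order of 0.49 at the transition state and an O3-H2 bond order of 0.20. The bond that breaks shows an H2-O2 bond order of 0.62. Within the enamine part, the same structure carries a C8-C4 bond order of 1.29 and an N9-C8 bond order of 1.46. At the two remaining oxygen sites, we find a C11-O3 bond order of 1.37 and an O2-C7 bond order of 1.28.

Now your second question: how high is it, and where does the step finish?

Counting starts at the complex of both partners, in gas-phase free energy (298 K and 1 atm, low modes treated after Grimme), except where stated. The origin of both geometries and energies is OrbMol v2, a neural network potential.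

The calculation assigns this step a barrier that comes to 12.1 kcal/mol. To complete the energy picture, this step has a 2.4 kcal/mol reaction energy between the two end minima. The barrier comes from one starting conformer. The potential was trained to match ωB97M-V in def2-TZVPD. A fit to DFT on similar steps lowered the energy of the saddle point by three tenths of a kcal/mol.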